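`CO[C:4]1=[CH:1][C:9](=O)[C@@H:7]1[Si](C)(C)C`

How does the exchange of one group on C7 alter the ring opening in this pair of reactions?

The single change is the group on C7: trimethylsilyl in `CO[C:4]1=[CH:1][C:9](=O)[C@@H:7]1[Si](C)(C)C`, trifluoromethoxy in `CO[C:4]1=[CH:1][C:9](=O)[C@@H:7]1OC(F)(F)F`. Each reactant is built on a four-membered ring that holds a ketone and a double bond bearing a methoxy group, and these parts are identical in the two molecules. C7 is itself a reacting atom, and the varied group sits directly on it. C7 loses one bond, as C9-C7 breaks, and C4-C7 rises to a double bond. C9-C1 rises to a double bond as well, and C1-C4 drops to a single bond. C9 keeps its oxygen and ends as the centre of a chain of two double bonds, one to C1 and one to oxygen. The ring has opened to `CO/C(C=C=O)=C/[Si](C)(C)C` and `CO/C(C=C=O)=C/OC(F)(F)F`.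

The open questions follow from this. How high is the barrier with each group? How far has C9-C7 stretched at each transition state? What charge sits on C7 there? Where does each reaction end?

Unless something else is named, an energy here is an electronic energy at ωB97M-V/def2-TZVP on geometries from B3LYP-D3(BJ)/def2-SVP in the gas phase, and a barrier is counted from the reactant at its lowest located minimum. For the barrier, going from the trimethylsilyl member to the trifluoromethoxy member raises the barrier in electronic energy above the reactant at its lowest located minimum at ωB97M-V/def2-TZVP//B3LYP-D3(BJ)/def2-SVP in the gas phase by 8.9 kcal/mol, from 23.7 kcal/mol to 32.6 kcal/mol.

Now the two transition states. By bond order is meant the Wiberg bond order in the IAO basis, by charge the IAO charge, at B3LYP-D3(BJ)/def2-SVP. As for their position on the path, the transition state is late in both members. The bond to look at is the one on the carbon that carries the group, and for this breaking bond C9-C7 at the transition state of the trimethylsilyl member, 2.20 Å, and that bond at the transition state of the trifluoromethoxy member, 2.19 Å, are about the same. Next comes the atom that carries the group: the charge on C7 at the transition state of the trifluoromethoxy member, -0.12 e, is more positive than that at the transition state of the trimethylsilyl member, -0.56 e. The other end of the breaking bond shows C9 with a charge of 0.41 e at the transition state of the trimethylsilyl member and C9 with a charge of 0.43 e at the transition state of the trifluoromethoxy member.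

Both reactions end with the ring gone, and for these end points the reaction energy in electronic energy between the separate, relaxed molecules of the two sides at ωB97M-V/def2-TZVP//B3LYP-D3(BJ)/def2-SVP in the gas phase for the trimethylsilyl member, 3.0 kcal/mol, and that for the trifluoromethoxy member, 3.8 kcal/mol, are about the same. Finally, with the geometry method alone, the barrier in electronic energy above the reactant at its lowest located minimum at B3LYP-D3(BJ)/def2-SVP in the gas phase for the trifluoromethoxy member, 29.5 kcal/mol, is higher than that for the trimethylsilyl member, 21.1 kcal/mol.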